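`CCCc1ccc(/[N:5]=[CH:9]/[C:4](C)=[N+:3]=[N-:2])cc1`

Note to self on this one. Around the reacting atoms, as drawn: N5 carries a para-propylphenyl group, C4 carries a methyl group, and C9 carries one hydrogen. The reaction: `CCCc1ccc(/[N:5]=[CH:9]/[C:4](C)=[N+:3]=[N-:2])cc1>>CCCc1ccc(-[n:5]2[cH:9][c:4](C)[n:3][n:2]2)cc1`. As drawn, from left to right, this step is a ring closure of an alpha-diazoimine to a 1,2,3-triazole.

Left side: an open chain hanging off the benzene ring. N5 is an imine nitrogen, double-bonded to C9. A single bond joins C9 to C4, the diazo carbon. The diazo unit runs from C4 through N3 to the terminal N2, with double bonds as drawn and the formal charges on its two nitrogens: plus on N3, minus on N2.

Right side: one molecule again, made of the same atoms, now a triazole. Its five-membered ring holds three nitrogens and two carbons, and the drawing has no formal charges. The whole stretch from N5 through C9, C4 and N3 to N2 becomes that ring.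

The one new bond is N5-N2, between the imine nitrogen and the terminal diazo nitrogen, and it closes the ring. N2 goes from one bonded neighbour to two, and N5 from two to three. The drawing shows no bond gone: every pair of atoms joined on the left is still joined on the right. The other changes are in bond order. In a Kekulé drawing of the ring, N5-C9 and C4-N3 drop to single bonds and C9-C4 rises to a double bond.

The geometries, the harmonic frequencies and the energies all come from one level, B3LYP-D3(BJ)/def2-SVP in the gas phase; throughout this class one molecule becomes another; both reaction energies are differences between the minima at the two ends of the path, product side less reactant side. The correction of this step is +2.0 kcal/mol: its reaction energy is -21.4 kcal/mol in electronic energy and -19.4 kcal/mol with zero-point energy. The correction is a change in zero-point energy, the energy that every vibration keeps even at absolute zero: no molecule is gained or lost here, so the correction reflects stiffer or softer vibrations, not more or fewer of them. Over 550 computed steps of every class in which one molecule becomes another (up to 23 non-hydrogen atoms), the correction has a median of +0.3 kcal/mol, and four in five lie between -1.0 kcal/mol and +2.1 kcal/mol; so a step of no known class is estimated by its electronic reaction energy unchanged, with 1.8 kcal/mol as the margin. Narrowed to this class (38 counted steps) the median correction is +2.0 kcal/mol and four in five fall between +2.0 kcal/mol and +2.2 kcal/mol; this step lies at the lower end of that range. The reaction energy with zero-point energy of a further step of this class is estimated by its electronic reaction energy plus 2.0 kcal/mol, the margin being 0.2 kcal/mol, that range's farthest reach from its median; what the margin covers is the correction's spread, not the error of a reaction energy. Worked on this step, the rule by the count of molecules keeps -21.4 kcal/mol; computed: -19.4 kcal/mol; 2.0 kcal/mol apart, outside the count's margin of 1.8 kcal/mol. With the class's median, -21.4 kcal/mol plus 2.0 kcal/mol, the estimate for this step, -19.4 kcal/mol, meets the computed value to the tenth; of the two the class's rule lands nearer.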